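`O=[C:3]=[C:6](F)F.COc1ccccc1C[C:9]#[CH:1]`

Notes to self on this step. What sits on the reacting atoms as drawn: C6 carries two fluorines and is double-bonded to C3, and C3 carries the oxygen as a carbonyl group, with nothing else on it. The other partner has a triple bond between C9 and C1. C1 is the terminal carbon and has one hydrogen on it. C9 carries a methylene group, and that methylene links to a benzene ring with a methoxy group on the neighbouring ring carbon. Written out, the reaction is `O=[C:3]=[C:6](F)F.COc1ccccc1C[C:9]#[CH:1]>>COc1ccccc1C[C:9]1=[CH:1][C:3](=O)[C:6]1(F)F`.

The step drawn here, read from left to right, is a [2+2] cycloaddition of a ketene with an alkyne to a cyclobutenone.

Reading the two sides against each other: C6-C9 is a new bond and C3-C1 is a new bond. C6-C3 drops to a single bond. C1-C9 goes from triple to double as drawn. The oxygen stays on C3, the fluorines stay on C6 and the hydrogen stays on C1. The drawn product has a four-membered ring. Two bonds form and nothing is drawn as breaking. What the drawing leaves open is how the new bonds share out the path, where the transition state lies and how high it stands.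

For the energies, what follows is electronic energy at B3LYP-D3(BJ)/def2-SVP in the gas phase, with each barrier counted from the complex of the two partners, wherever nothing else is named. For the bonds, by bond order is meant the Wiberg bond order in the IAO basis, by charge the IAO charge.

The atoms to watch are C6 and C9 on one side and C3 and C1 on the other. The point at 1% of the stretch of the path in which the bonds change has an electronic energy at B3LYP-D3(BJ)/def2-SVP in the gas phase of 4.2 kcal/mol above the complex of the two partners, with 3.00 Å for C6-C9 (bond order 0.01), 2.42 Å for C3-C1 (0.10).

Where does the transition state lie? The transition state comes at 17% of the stretch of the path in which the bonds change. Which of the two new bonds has come further there? At the transition state, C3-C1 is further along than C6-C9. Is that transition state early or late? Early or late is judged here by the bond orders: on average the two forming bonds have come 21% of their way at the transition state (early under 40%, late over 60%), which makes it early; the place on the way, in per cent of the stretch, is a second measure. How high does it stand? The calculation gives a 7.4 kcal/mol barrier at B3LYP-D3(BJ)/def2-SVP in the gas phase, in electronic energy, above the complex of the two partners. Next to it goes a 10.2 kcal/mol barrier at ωB97M-V/def2-TZVP//B3LYP-D3(BJ)/def2-SVP in the gas phase, in electronic energy, above the complex of the two partners.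

Do C6-C9 and C3-C1 change together or one after the other? Along the path C3-C1 changes before C6-C9. At what place in the stretch does each of them reach the midpoint of its change? C3-C1 has made half of its change by 22% of the stretch of the path in which the bonds change, and C6-C9 has made half of its change by 69% of that stretch. The path runs in two stages through a single transition state, with no minimum between them.

Back to C6 and C9, and to C3 and C1, for the closing part of the stretch. The point at 98% of the stretch of the path in which the bonds change has an electronic energy at B3LYP-D3(BJ)/def2-SVP in the gas phase of 34.5 kcal/mol below the complex of the two partners, with 1.69 Å for C6-C9 (bond order 0.86), 1.48 Å for C3-C1 (1.02).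

At 98% of that stretch the path is not yet at its end: the energy there lies 32.3 kcal/mol above the minimum at the product end of the path. The step comes to a -66.8 kcal/mol reaction energy at B3LYP-D3(BJ)/def2-SVP in the gas phase, in electronic energy, between the minima at the two ends of the path.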